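At the reactant end of the path, before any bond has started to change, the whole step stands as drawn: `C1CC([C:5]#[N+:6][N-:3][CH:8]=[CH2:9])C1>>C1CC([C:5]2=[N:6][N:3]=[CH:8][CH2:9]2)C1`.

As drawn, from left to right, this step is a 1,5-electrocyclisation of an N-vinyl nitrile imine.

What is the molecule at that end? It is an open chain. Reading along it from the left, a cyclobutyl group sits on C5, C5 is triply bonded to N6, N6 is singly bonded to N3, N3 is singly bonded to C8, and C8 is doubly bonded to C9. N6 bears a positive formal charge and N3 a negative one, so the chain is neutral overall.

What sits on the reacting atoms? C5 carries the cyclobutyl group and no hydrogen. N6 and N3 carry nothing beyond their neighbours in the chain. C8 carries one hydrogen, and C9 is a methylene end with two hydrogens. The four-membered ring of the cyclobutyl group is joined to C5 through one of its carbons, and none of its bonds stands among those that change.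

Which bond is new? C5-C9 forms: the two ends of the chain join, and this is the one new bond of the step. No bond breaks outright.

Which bonds change as drawn? The triple bond C5-N6 becomes a double bond. C8-C9 drops to a single bond. N3-C8 rises to a double bond. N3-N6 is drawn as a single bond on both sides of the arrow.

What stands at the product end? The product is `[CH:8]1=[N:3][N:6]=[C:5](C2CCC2)[CH2:9]1`, and it carries a five-membered ring. Going round that ring, C5 is doubly bonded to N6, N6 is singly bonded to N3, N3 is doubly bonded to C8, C8 is singly bonded to C9, and C9 is singly bonded to C5. The cyclobutyl group stays on C5. C9 is now a methylene member of the ring, flanked by C5 and C8, and C8 keeps its one hydrogen. No hydrogen has moved from its atom, and the two formal charges are gone from the drawing.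

At B3LYP-D3(BJ)/def2-SVP in the gas phase: electronic energies, counted from the minimum at the reactant end of the path; a bond's progress is the share made of its change in Wiberg bond order between the path's two ends. The step has a barrier of 17.6 kcal/mol and a reaction energy of -37.4 kcal/mol. The saddle point in numbers: C5-C9 2.38 Å (bond order 0.33).

26%: so far the forming bond has come at the saddle point; over 104 steps of the class, computed alike, the median is 26%, and the middle eight tenths run from 25% to 28%: this step lies at that median. Cut in two at their median reaction energy, -39.9 kcal/mol, these steps stand so: the more downhill half has its saddle points at a median of 26%, the other half at 27%: within a point of each other: in this class the two halves do not part; this step is of the less downhill half. Beside two other classes computed alike, from the most downhill on, each with its median reaction energy and the median of how far the bonds have come at its saddle points: this step's own class, 104 steps: -39.9 kcal/mol, 26%; 97 steps of the kind a ring closure of an N-acyl nitrile imine to a 1,3,4-oxadiazole: -31.8 kcal/mol, 16%; 201 steps of the kind a loss of carbon dioxide from a 1,3,4-oxathiazol-2-one to a nitrile sulfide: +8.4 kcal/mol, 62%. A next step of this step's class has 2 points to allow for around the class's median: eight of ten or more of its steps keep within that. B3LYP-D3(BJ)/def2-SVP puts this step's reaction energy too high: on the same geometries ωB97M-V/def2-TZVP gives -48.6 kcal/mol. At ωB97M-V/def2-TZVP the median reaction energy for this step's class would be about -51 kcal/mol in place of -39.9 kcal/mol. At ωB97M-V/def2-TZVP the median reaction energy for the ring closure of an N-acyl nitrile imine to a 1,3,4-oxadiazole would be about -41 kcal/mol in place of -31.8 kcal/mol. At ωB97M-V/def2-TZVP the median reaction energy for the loss of carbon dioxide from a 1,3,4-oxathiazol-2-one to a nitrile sulfide would be about +17 kcal/mol in place of +8.4 kcal/mol.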